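The forecaster could see the structures, the bonds that change, the level and the medium, and it could see no number of the calculation. The reaction as drawn is `Fc1cc(F)cc([CH2:7][C:1](=[O:5])[N-:8][Cl:3])c1>>Fc1cc(F)cc([CH2:7][N:8]=[C:1]=[O:5])c1.[Cl-:3]`. As drawn, from left to right, this step is a Hofmann rearrangement of an N-haloamide anion to an isocyanate and a halide ion.

What can be read off the drawing? On the left, C1 carries O5 and stands between C7 and N8, and N8 carries the negative charge and Cl3. C7 is a methylene carbon attached to a benzene ring with two fluorines. On the right, C7 is bonded to N8, C1 is the middle atom of the chain of N8, C1 and O5, and the chlorine stands alone as chloride. As drawn, C7-N8 forms, while C7-C1 and N8-Cl3 break. C1-N8 rises to a double bond.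

What route would a reader of these structures picture? The forecaster pictured one step in which C7 would migrate from C1 to N8 while N8-Cl3 was cleaved. It reasoned that chlorine would be a good leaving group once charge was pushed toward it.

What would such a step cost? The forecaster reasoned that the benzyl group should be fairly mobile because the ring could stabilise partial positive character at C7. It thought the two fluorines would slow the migration only modestly. The forecaster assumed that the medium would stabilise the departing chloride and lower the barrier. It inferred its figure for the barrier from these points.

How would the saddle point look? The forecaster expected N8-Cl3 to be stretched beyond its normal length. C7-C1 should be stretched as well and still unbroken. The forecaster argued that both breaking bonds would be only partly broken and the product bonds only partly formed. It concluded that the transition state would be central, neither reactant-like nor product-like.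

How high is the climb, then? The level is ωB97M-V/def2-TZVP//B3LYP-D3(BJ)/ma-def2-SVP (with p functions on hydrogen) in a conductor-like polarizable continuum model of water and the energies are given in electronic energy with zero-point energy, unless something else is named; a barrier is counted from the reactant at its lowest located minimum; the geometries were optimised in that medium too. The calculation gives a barrier of 20.6 kcal/mol in electronic energy with zero-point energy above the reactant at its lowest located minimum at ωB97M-V/def2-TZVP//B3LYP-D3(BJ)/ma-def2-SVP (with p functions on hydrogen) in a conductor-like polarizable continuum model of water. The blind forecast of 24.0 kcal/mol for the barrier in electronic energy with zero-point energy above the reactant at its lowest located minimum at ωB97M-V/def2-TZVP//B3LYP-D3(BJ)/ma-def2-SVP (with p functions on hydrogen) in a conductor-like polarizable continuum model of water was 3.4 kcal/mol too high. Across the whole step stands a reaction energy in electronic energy with zero-point energy between the separate, relaxed molecules of the two sides at ωB97M-V/def2-TZVP//B3LYP-D3(BJ)/ma-def2-SVP (with p functions on hydrogen) in a conductor-like polarizable continuum model of water that comes to -32.0 kcal/mol.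

What lies at the top of that climb? The saddle point carries a single imaginary frequency of 467i cm-1, and the path runs in one stage.

Take the carbon-carbon bond that breaks. Its course runs from C7-C1 measuring 1.55 Å at the reactant end of the path to C7-C1 measuring 1.77 Å at the transition state. The forecast of 1.95 Å for C7-C1 was 0.18 Å too long.

Next comes the bond to chlorine. The optimised structure has N8-Cl3 measuring 1.82 Å at the reactant end of the path and N8-Cl3 measuring 2.44 Å at the transition state. The forecast of 2.30 Å for N8-Cl3 was 0.14 Å too short, which counts as a hit.

The new bond to nitrogen remains. It shows C7-N8 measuring 2.11 Å, set against C7-N8 measuring 1.44 Å at the product end of the path.

What of the charges on the two atoms that part? The charges are IAO charges and the bond orders are of Wiberg's kind, in the IAO basis, at B3LYP-D3(BJ)/ma-def2-SVP (with p functions on hydrogen). The computed path has Cl3 with a charge of -0.14 e at the reactant end of the path and Cl3 with a charge of -0.72 e at the transition state. Its partner appears as N8 with a charge of -0.54 e at the reactant end of the path and N8 with a charge of -0.34 e at the transition state.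

How far has each bond come at the saddle point? The forming and breaking bonds stand at a bond order of 0.26 for C7-N8, a bond order of 0.54 for C7-C1 and a bond order of 0.31 for N8-Cl3. The bond order of C7-C1 at the transition state, 0.54, is larger than that of N8-Cl3, 0.31. Around the carbonyl carbon the calculation has a bond order of 1.74 for C1-N8 at the transition state and a bond order of 1.61 for O5-C1.

Put as progress, N8-Cl3 has made 66% of its change in bond order, and C7-C1 has made 41% of its change in bond order. C7-N8 has made 25% of its change in bond order. At the transition state, C7-C1 is less advanced than N8-Cl3, and at the transition state, N8-Cl3 is further along than C7-N8. Along the path C7-N8 lags behind N8-Cl3.

The motion across the saddle divides in its own way. N8-Cl3 makes up 46% of the stretching of the three forming and breaking bonds in the imaginary mode, C7-C1 makes up 35% of the stretching of the three forming and breaking bonds in the imaginary mode, and C7-N8 makes up 18% of the stretching of the three forming and breaking bonds in the imaginary mode.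

One question is left, the place of this saddle point on the path. The three forming and breaking bonds have made 44% of their change in bond order on average at the transition state. The blind forecast that the transition state would be central holds: this is a central transition state.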